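Bonds to make and break in `Clc1ccc([C:3]2=[CH:1][CH:5]=[CH:8][C@H:6]2[SiH3:2])cc1>>Clc1ccc([C@@:3]2([SiH3:2])[CH:6]=[CH:8][CH:5]=[CH:1]2)cc1`: Si2-C3 forms and Si2-C6 breaks. Those two are the only bonds that appear or vanish outright, and everything else is bookkeeping around the ring.

Start with the reactant. The ring has five members, all carbon: going round, C3, C1, C5, C8, C6, then back to C3. C3 carries the para-chlorophenyl group and shares a double bond with C1. C5 and C8 share the other double bond. C6 is the saturated ring carbon: it holds the silyl group and one hydrogen, and it is a stereocentre as drawn. C3 and C6 are ring neighbours, so the silyl group passes to the adjacent atom and Si2 trades C6 for C3.

Now count valences. C3 already has four bonds if the double bond counts as two, so a new bond to Si2 leaves no room for the old double bond: C3-C1 drops to a single bond. C6 gives up silicon and is one bond short, so C6-C8 rises to a double bond. C8 cannot carry two double bonds, so C5-C8 drops to a single bond. C1 and C5 are each one bond short by then, so C1-C5 rises to a double bond. The two double bonds have each gone one position round the ring.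

No hydrogen changes its carbon: C1, C5 and C8 each carry one throughout, and C6 keeps its own. The result is again a ring with two double bonds, with C3 as the saturated carbon holding both the silyl group and the chlorophenyl group.

What does this shift cost?

Energies are electronic, at B3LYP-D3(BJ)/def2-SVP; the barrier is counted from the minimum at the reactant end of the path; each number in a solvent rests on single points at the gas-phase geometries and is set against the gas phase; 0.5 kcal/mol or less counts as about the same. The calculation gives this step a barrier of 17.2 kcal/mol in the gas phase. In acetonitrile the conductor-like model leaves the barrier unchanged to the tenth of a kcal/mol and SMD raises it by 0.1 kcal/mol: both count as about the same as in the gas phase. In toluene the conductor-like model leaves the barrier unchanged to the tenth of a kcal/mol and SMD raises it by 0.2 kcal/mol: both count as about the same as in the gas phase. In the conductor-like model the barrier comes out about the same in acetonitrile and in toluene: 0.0 kcal/mol apart. The charges are IAO charges. The labelled atoms are the silicon Si2 and the ring carbons C1, C3, C5, C6 and C8: at them Si2-C3 forms, Si2-C6 breaks, C6-C8 and C1-C5 rise to double bonds, and C3-C1 and C5-C8 drop to single bonds. The labelled atoms bear about as much charge, whatever its sign, at the transition state as at the reactant end of the path. In every 100 steps computed alike whose labelled atoms bear about as much charge, signs aside, at the transition state, acetonitrile in the conductor-like model lowers the barrier in 51, raises it in 16 and leaves it about the same in 33: this step belongs to the 33 with about the same barrier; in SMD acetonitrile leaves this step's barrier about the same.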